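`CC(C)O[C:5](=[CH2:3])[CH2:7][S@@:8](C)=[O:1]`

Of the bonds C3-O1 and C7-S8, which has to be made and which has to be broken in `CC(C)O[C:5](=[CH2:3])[CH2:7][S@@:8](C)=[O:1]>>CC(C)O[C:5]([CH2:3][O:1][S:8]C)=[CH2:7]`? The step drawn here, read from left to right, is a [2,3]-sigmatropic rearrangement of an allylic sulfoxide or selenoxide (the Mislow-Evans type). C3-O1 is the new bond, and C7-S8 is the one that is lost. The reactant is a methyl sulfoxide: S8 carries a methyl group, the oxygen O1 through a drawn double bond, and the methylene carbon C7, and S8 is drawn as a stereocentre. C7 is joined to C5, which bears an isopropoxy group through its oxygen and is double-bonded to the terminal methylene carbon C3, and this makes the alkene part of the reactant an enol ether. The product is a sulfenate ester: O1 links C3 to S8, and S8 holds the methyl group and O1, with no stereocentre drawn. In the product, C5-C7 rises to a double bond, with C7 as the terminal methylene carbon, C3-C5 drops to a single bond, and S8-O1 drops to a single bond. The reacting atoms O1, S8, C7, C5 and C3 form a ring of five atoms at the transition state. The two levels differ in how the energy is computed, not in the structures: the geometries are those of B3LYP-D3(BJ)/def2-SVP; electronic energies in the gas phase are used throughout; each reaction energy is taken between the reactant and the product, each at its lowest located minimum. The reaction energy of this step is -8.5 kcal/mol at B3LYP-D3(BJ)/def2-SVP, 4.2 kcal/mol at B3LYP-D3(BJ)/def2-TZVP; the shift is +12.7 kcal/mol; the two levels give the reaction energy opposite signs. Among the 139 steps counted for this class, the median shift is +11.6 kcal/mol and eight of ten fall between +6.5 kcal/mol and +13.0 kcal/mol; this step is among those counted and lies inside that span. With a further step of this class in hand, its reaction energy at B3LYP-D3(BJ)/def2-SVP plus 11.6 kcal/mol stands for the one at B3LYP-D3(BJ)/def2-TZVP; 5.1 kcal/mol is the margin (how far that span reaches from its median); that margin is on the change of level alone. This step by the rule: -8.5 kcal/mol plus 11.6 kcal/mol comes to 3.1 kcal/mol; at B3LYP-D3(BJ)/def2-TZVP the calculation gives 4.2 kcal/mol; the two values lie 1.1 kcal/mol apart, inside the margin.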